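Groups at the reacting atoms, read straight off the drawing: `Fc1c(F)c(F)c([N:2]=[N+:6]=[N-:9])c(F)c1F.Fc1cc(F)cc([C:1]#[N:8])c1>>Fc1cc(F)cc(-[c:1]2[n:2](-c3c(F)c(F)c(F)c(F)c3F)[n:6][n:9][n:8]2)c1`.

As drawn, from left to right, this step is a 1,3-dipolar cycloaddition of an organic azide to a cyano group.

The left side has two separate molecules. The azide is pentafluorophenyl azide: a benzene ring with fluorine on five of its carbons and the chain N2, N6, N9 on the sixth. N2 is the atom bonded to the ring, N6 is the central atom with the formal plus charge, and N9 is the terminal atom with the formal minus charge. Both ring positions flanking the carbon that holds N2 carry fluorine. The partner is a difluorobenzonitrile: the cyano group sits on a benzene ring through C1, and C1-N8 is drawn as a triple bond. Its two fluorines stand meta to the cyano group, and the ring positions flanking the carbon that holds C1 carry hydrogen.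

The right side is one molecule, a tetrazole: a five-membered ring of C1, N2, N6, N9 and N8, with four nitrogens and one carbon. Two bonds are new. N2-C1 joins the aryl-bearing azide nitrogen to the cyano carbon, and N9-N8 joins the terminal azide nitrogen to the cyano nitrogen. No link between two atoms on the left is missing on the right. C1-N8 is a triple bond on the left and a ring bond on the right. The formal charges on N6 and N9 are absent from the drawn product. The pentafluorophenyl ring now stands on N2 and the difluorophenyl ring on C1, on neighbouring ring atoms.

Throughout this class two molecules become one; everything here is at B3LYP-D3(BJ)/def2-SVP in the gas phase, the geometries and harmonic frequencies too; each reaction energy is the difference between the separate, relaxed molecules of the two sides: what the product side has, less what the reactant side has.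

For this step the calculation gives a reaction energy of -27.9 kcal/mol in electronic energy and of -24.1 kcal/mol with zero-point energy: its correction is +3.8 kcal/mol.

Every vibration keeps some energy even at absolute zero, its zero-point energy, and the correction is the change of that energy; one molecule made from two has more vibrations than the two had together.

Leaving the class aside and counting all 30,156 computed steps in which two molecules become one, none larger than 28 non-hydrogen atoms, the corrections centre on a median of +4.5 kcal/mol, with four in five between +3.4 kcal/mol and +5.6 kcal/mol; where no class is known, the rule by the count of molecules serves: add 4.5 kcal/mol to the electronic reaction energy and keep a margin of 1.1 kcal/mol. That count is mostly of cycloadditions, though, and a whole class of any kind can lie outside its margin.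

Taken by itself, this class has 31 counted steps with a median correction of +4.0 kcal/mol, and +3.8 kcal/mol to +4.3 kcal/mol holds four in five; this step's own correction lies at the lower end of that range.

To estimate the reaction energy with zero-point energy of a further step of this class, add 4.0 kcal/mol to its electronic reaction energy and allow a margin of 0.3 kcal/mol, that range's farthest reach from its median, which covers at least four in five of the counted steps; it is the correction's spread that the margin measures: how accurate the reaction energy is at this level is another matter.

The rule by the count of molecules, worked on this step, gives -23.4 kcal/mol where the calculation has -24.1 kcal/mol: 0.7 kcal/mol apart, inside that rule's margin of 1.1 kcal/mol.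

By the class's median, -27.9 kcal/mol plus 4.0 kcal/mol, the estimate for this step is -23.9 kcal/mol: a gap of 0.2 kcal/mol to the computed -24.1 kcal/mol, inside the class's margin of 0.3 kcal/mol; the nearer estimate is the class's.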